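In `CC(=O)[N-:9][N+:7](C)=[CH2:2].CC(=O)O[CH:1]=[CH2:3]>>CC(=O)O[C@@H:1]1[N:9](C(C)=O)[N:7](C)[CH2:2][CH2:3]1`, an acetyl group sits on the negatively charged N9, and the adjacent, positively charged N7 carries a methyl group and a double bond to the methylene carbon C2. On the other partner, an acetoxy group sits on C1, which carries one hydrogen and a double bond to the methylene carbon C3. The step drawn here, read from left to right, is a 1,3-dipolar cycloaddition of an azomethine imine to an alkene. The left-hand side holds two separate molecules: the azomethine imine `[CH2:2]=[N+:7](C)[N-:9]C(C)=O`, with its chain of N9, N7 and C2, and vinyl acetate `[CH2:3]=[CH:1]OC(C)=O`, an ester whose single-bonded oxygen is attached to the alkene carbon C1. The right-hand side holds one molecule, `CC(=O)O[C@H:1]1[CH2:3][CH2:2][N:7](C)[N:9]1C(C)=O`, with a saturated five-membered ring running C1, N9, N7, C2, C3 and back to C1. Two bonds form: C2-C3 links the two methylene carbons, and N9-C1 links the negatively charged nitrogen to the other alkene carbon. C2-N7 drops to a single bond, and C3-C1 drops to a single bond. Neither nitrogen bears a formal charge in the product. C1 is a stereocentre there, drawn in one configuration. By reaction energy is meant the difference between the separate, relaxed molecules of the two sides; the two levels differ in how the energy is computed, not in the structures: the geometries are those of B3LYP-D3(BJ)/def2-SVP; all energies are electronic energies in the gas phase. For this step the calculation gives a reaction energy of -50.0 kcal/mol at M06-2X/def2-TZVP and of -53.1 kcal/mol at ωB97M-V/def2-TZVP; that is a shift of -3.1 kcal/mol. For this class (238 counted steps), the median shift is -2.9 kcal/mol, with eight of ten between -3.4 kcal/mol and -2.3 kcal/mol; this step, one of those counted, lies inside that span. As to a further step of the class, its reaction energy at M06-2X/def2-TZVP less 2.9 kcal/mol stands for the one at ωB97M-V/def2-TZVP, allowing 0.6 kcal/mol, as far as that span reaches from the median; the margin is on the shift between the two levels alone, not on how accurate either level is. Worked on this step, -50.0 kcal/mol less 2.9 kcal/mol makes -52.9 kcal/mol, against -53.1 kcal/mol at ωB97M-V/def2-TZVP; the difference, 0.2 kcal/mol, is inside the margin.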